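`C[CH:6]=[N+:3]=[N-:5].c1ccc(N=[C:7]=[S:4])cc1`

Study notes, mostly for me. The ring where the bonds change has five reacting atoms at the saddle point, C6, N3, N5, S4 and C7, in this step: `C[CH:6]=[N+:3]=[N-:5].c1ccc(N=[C:7]=[S:4])cc1>>C[C@@H:6]1[N:3]=[N:5][S:4]/[C:7]1=N/c1ccccc1`. As drawn, from left to right, this step is a 1,3-dipolar cycloaddition of a diazo compound to an isothiocyanate. On the left side, C6 carries a methyl group and a hydrogen, N3 stands in the middle of the chain and N5 at its end. In the partner, C7 is double-bonded to S4 and to the nitrogen that bears the phenyl ring. Two bonds form, C6-C7 and N5-S4. C6-N3 drops to a single bond, and so does C7-S4. The phenyl-bearing nitrogen stays on C7, outside the new ring.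

The saddle point and the minima on both sides were optimised at B3LYP-D3(BJ)/def2-SVP in the gas phase, and every other level here is a single point on those geometries. Two things are open. How high is the barrier at the level that found the saddle point? And what do the single points make of it, level by level?

What follows is electronic energy at B3LYP-D3(BJ)/def2-SVP in the gas phase, with each barrier counted from the separated molecules, wherever nothing else is named. Start with the geometry's own level, which has an 11.9 kcal/mol barrier at B3LYP-D3(BJ)/def2-SVP in the gas phase, in electronic energy, above the separated molecules. The basis-set swap comes next, with a 9.1 kcal/mol barrier at B3LYP-D3(BJ)/6-31G(d)//B3LYP-D3(BJ)/def2-SVP in the gas phase, in electronic energy, above the separated molecules. The next two levels share one basis set. The first of them brings an 11.4 kcal/mol barrier at PBE0-D3(BJ)/def2-TZVP//B3LYP-D3(BJ)/def2-SVP in the gas phase, in electronic energy, above the separated molecules. The second brings a 13.7 kcal/mol barrier at ωB97M-V/def2-TZVP//B3LYP-D3(BJ)/def2-SVP in the gas phase, in electronic energy, above the separated molecules. The last two levels share another basis set. Here one has a 12.8 kcal/mol barrier at M06-2X/6-311+G(d,p)//B3LYP-D3(BJ)/def2-SVP in the gas phase, in electronic energy, above the separated molecules. The other has a 13.6 kcal/mol barrier at ωB97X-D/6-311+G(d,p)//B3LYP-D3(BJ)/def2-SVP in the gas phase, in electronic energy, above the separated molecules.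

Now the reaction energies, in the same order of levels. How do the two sides of the drawing stand against each other? The geometry's own level has a -9.9 kcal/mol reaction energy at B3LYP-D3(BJ)/def2-SVP in the gas phase, in electronic energy, between the separate, relaxed molecules of the two sides. The basis-set swap brings a -15.0 kcal/mol reaction energy at B3LYP-D3(BJ)/6-31G(d)//B3LYP-D3(BJ)/def2-SVP in the gas phase, in electronic energy, between the separate, relaxed molecules of the two sides. For the first pair, the calculation has a -17.6 kcal/mol reaction energy at PBE0-D3(BJ)/def2-TZVP//B3LYP-D3(BJ)/def2-SVP in the gas phase, in electronic energy, between the separate, relaxed molecules of the two sides. Its second level has a -18.1 kcal/mol reaction energy at ωB97M-V/def2-TZVP//B3LYP-D3(BJ)/def2-SVP in the gas phase, in electronic energy, between the separate, relaxed molecules of the two sides. The last pair opens with a -14.3 kcal/mol reaction energy at M06-2X/6-311+G(d,p)//B3LYP-D3(BJ)/def2-SVP in the gas phase, in electronic energy, between the separate, relaxed molecules of the two sides. It closes with a -15.3 kcal/mol reaction energy at ωB97X-D/6-311+G(d,p)//B3LYP-D3(BJ)/def2-SVP in the gas phase, in electronic energy, between the separate, relaxed molecules of the two sides.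

Last come the shifts against the geometry's own level, same order again. Basis-set swap first: from B3LYP-D3(BJ)/def2-SVP to B3LYP-D3(BJ)/6-31G(d)//B3LYP-D3(BJ)/def2-SVP the barrier, counted from the separated molecules, falls by 2.8 kcal/mol; both barriers are in electronic energy in the gas phase. For the first pair, from B3LYP-D3(BJ)/def2-SVP to PBE0-D3(BJ)/def2-TZVP//B3LYP-D3(BJ)/def2-SVP the barrier, counted from the separated molecules, moves by 0.5 kcal/mol: the two values count as about the same; both barriers are in electronic energy in the gas phase. On the second level of that pair, from B3LYP-D3(BJ)/def2-SVP to ωB97M-V/def2-TZVP//B3LYP-D3(BJ)/def2-SVP the barrier, counted from the separated molecules, rises by 1.8 kcal/mol; both barriers are in electronic energy in the gas phase. Then the last pair: from B3LYP-D3(BJ)/def2-SVP to M06-2X/6-311+G(d,p)//B3LYP-D3(BJ)/def2-SVP the barrier, counted from the separated molecules, moves by 0.9 kcal/mol: the two values count as about the same; both barriers are in electronic energy in the gas phase. And to close, from B3LYP-D3(BJ)/def2-SVP to ωB97X-D/6-311+G(d,p)//B3LYP-D3(BJ)/def2-SVP the barrier, counted from the separated molecules, rises by 1.7 kcal/mol; both barriers are in electronic energy in the gas phase.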